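The phenyl member: `C/[N:2]=[CH:1]/[CH:6]=[CH:4]\[O:7][C:9](=O)c1ccccc1>>C[N:2](/[CH:1]=[CH:6]\[CH:4]=[O:7])[C:9](=O)c1ccccc1`

The (trimethylsilyl)methyl member: `C[Si](C)(C)C[C:9](=O)[O:7]/[CH:4]=[CH:6]\[CH:1]=[N:2]\C>>C[Si](C)(C)C[C:9](=O)[N:2](C)/[CH:1]=[CH:6]\[CH:4]=[O:7]`

The two reactions shown share their class: either one, taken from left to right as drawn, is a 1,5-shift of an acyl group from oxygen to nitrogen.

Both reactions share one chain of labelled atoms: N2 with its methyl group, then C1, C6, C4, O7, and the carbonyl carbon C9. On the left-hand side of each reaction stands a single molecule with an imine at one end of the chain and an ester at the other, where O7 on C4 carries the acyl carbon C9. On the right-hand side stands a single molecule with an amide at N2 and an aldehyde at C4. The right-hand side has a new bond, N2-C9, and O7-C9 is lost. C1-C6 rises to a double bond, and so does C4-O7. N2-C1 drops to a single bond, and so does C6-C4. The one group that is changed stands on C9: a phenyl ring in the phenyl member, and in the (trimethylsilyl)methyl member a methylene carbon bearing a silicon atom with three methyl groups. On both sides it sits directly on C9, an atom whose bonds change. It stands next to O7 on the left-hand side and next to N2 on the right-hand side, with C9 between.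

Either member's reaction energy is a difference between the reactant and the product, each at its lowest located minimum: right-hand side less left-hand side; neither the kind of energy nor the level changes: each number is an electronic reaction energy at B3LYP-D3(BJ)/def2-SVP; which member has the lower, that is the more negative, reaction energy is said only for differences above 1.0 kcal/mol; structures are not part of the comparison: reactants and products are the gas-phase ones in both media.

In the gas phase the phenyl member shows a reaction energy of -6.1 kcal/mol, the (trimethylsilyl)methyl member one of -6.1 kcal/mol; the two are the same to the tenth: too close to call.

In a conductor-like polarizable continuum model of toluene the reaction energy of the phenyl member is -6.8 kcal/mol and that of the (trimethylsilyl)methyl member -8.0 kcal/mol: a difference of 1.2 kcal/mol, and the (trimethylsilyl)methyl member lies lower.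

The difference, the (trimethylsilyl)methyl member's reaction energy less the phenyl member's, is what a formal exchange would cost or give: the (trimethylsilyl)methyl member's reaction forwards together with the phenyl member's backwards.

From the gas phase to the conductor-like model of toluene, -0.7 kcal/mol is the shift of the phenyl member's reaction energy and -1.9 kcal/mol that of the (trimethylsilyl)methyl member's: the difference goes from 0.0 kcal/mol to -1.2 kcal/mol, a change of 1.2 kcal/mol.

Within the class (168 counted pairs from 147 reactions), the median sizes are 1.0 kcal/mol for the shift of a reaction energy and 0.6 kcal/mol for the change of a difference; in eight pairs out of ten the change stays at 1.2 kcal/mol or less; of 107 pairs with a lower member in the gas phase, that member is still the lower in the conductor-like model of toluene in 95, the other one in none, and the call is too close in 12; the pairs counted for the class include this pair.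

For a pair of the class that was not counted, take the difference in the conductor-like model of toluene to be its value in the gas phase: within 1.2 kcal/mol of that value eight times out of ten; of the 107 ranked pairs the ranking survives in 95; a difference changes by 0.6 kcal/mol in the median, a reaction energy on its own shifts by 1.0 kcal/mol: more, though not twice as much; the accuracy of the continuum model is not what these counts test.

Carried over unchanged, this pair's difference would be off by 1.2 kcal/mol, within the 1.2 kcal/mol allowed; no ranking can be given in the gas phase; in the conductor-like model of toluene the (trimethylsilyl)methyl member is the lower.

How often such an estimate holds was counted on some computed cases of the class; for further cases it may hold less often.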